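Reading the drawing for what sits on and next to the reacting atoms: a hydroxyl group on each of two neighbouring carbons, and a formyl group beside them, `C[C:8](C)([OH:6])[C@:5](C)(O)[CH:1]=O>>C[C:8](C)=[C:5](C)O.O=[CH:1][OH:6]`.

The steps classed with this one are steps that start from one molecule, taken from two public data sets and computed anew; they share one pattern of bonds with it: a carbon-oxygen bond forms, a carbon-carbon bond breaks, a carbon-oxygen bond breaks and a carbon-carbon single bond becomes a double bond. Of a structure only the changing bonds, and which of them have an atom in common, decide on membership; 10 non-hydrogen atoms is the largest member's size.

The reactant is an open-chain aldehyde with three hetero-substituted or branched positions in a row. C8 is a tertiary carbon: it carries two methyl groups and the hydroxyl oxygen O6, and it is bonded to C5. C5 carries one methyl group, a hydroxyl group of its own and the formyl carbon C1, and it is the one stereocentre drawn in the reactant. C1 bears one hydrogen and a doubly bonded oxygen. O6 holds one hydrogen and is the atom that changes partner: C8-O6 breaks and C1-O6 forms. C5-C1 breaks too, and C5-C8 rises to a double bond. At the saddle point the reacting atoms C1, C5, C8 and O6 form a ring of four atoms. One molecule gives two. The products are the enol `C[C:8](C)=[C:5](C)O`, with its hydroxyl group on C5, and formic acid `O=[CH:1][OH:6]`, where C1 now bears O6 with its hydrogen.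

Counted from the minimum at the reactant end of the path: electronic energies, gas phase, geometries from B3LYP-D3(BJ)/def2-SVP throughout. At B3LYP/def2-SVP this step's barrier is 51.2 kcal/mol, at B3LYP-D3(BJ)/def2-SVP 51.3 kcal/mol: a move by +0.1 kcal/mol. Among the 343 steps of its class computed alike the median move is -0.1 kcal/mol; between -0.8 kcal/mol and +0.4 kcal/mol lie eight of ten: this step lies inside that span. In the median the class hardly moves, by -0.1 kcal/mol: what matters is the allowance; the barrier at B3LYP-D3(BJ)/def2-SVP of a next step computed alike is estimated by its barrier at B3LYP/def2-SVP with the class's median added, give or take 0.7 kcal/mol: in the class itself that held for eight of ten or more of the steps. Taken as it is, this step's barrier at B3LYP/def2-SVP misses the one at B3LYP-D3(BJ)/def2-SVP by 0.1 kcal/mol; with the median added it reads 51.1 kcal/mol and misses by 0.2 kcal/mol: within the allowance; on this step the median added makes the miss larger, not smaller. This step belongs to the 343 steps counted.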